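`C[C@@H:8](C1OCCO1)[C:9](=O)[CH:3]=[N+:4]=[N-:6]>>C[C@@H:8](C1OCCO1)[CH:3]=[C:9]=O.[N:4]#[N:6]`

`CCO[C@@H:8](C)[C:9](=O)[CH:3]=[N+:4]=[N-:6]>>CCO[C@@H:8](C)[CH:3]=[C:9]=O.[N:4]#[N:6]`

The pair shown is made of two reactions of a single class: each time, from left to right as drawn, a Wolff rearrangement.

The 1,3-dioxolan-2-yl member and the ethoxy member share one working end. In each, C8 carries a methyl group and a hydrogen and is bonded to the carbonyl carbon C9, and C9 is bonded to C3, a carbon with one hydrogen and a diazo group made of N4 and N6. That makes the left-hand side a single diazo ketone for each member. The right-hand side is two molecules for each member: a ketene, with C3 and C9 in its carbon-carbon double bond, and a nitrogen molecule, made of N4 and N6. The new bond is C8-C3. C8-C9 and C3-N4 are gone. C9-C3 is single on the left-hand side and double on the right-hand side; N4-N6 is double on the left-hand side and triple on the right-hand side.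

The one group that is changed stands on C8. In the 1,3-dioxolan-2-yl member it is a five-membered ring with two oxygens, attached through the ring carbon between them. In the ethoxy member it is an ethyl chain attached through oxygen. C8 is itself an atom whose bonds change, and the group stands directly on it on both sides of each reaction.

Structures are not part of the comparison: reactants and products are those optimised at B3LYP-D3(BJ)/def2-SVP for both levels; a reaction energy is, for both members, the difference between the separate, relaxed molecules of the two sides, left-hand side subtracted from right-hand side; reaction energies are ranked with their signs, the more negative being the lower, and not ranked at 1.0 kcal/mol or less apart; neither the kind of energy nor the medium changes: each number is an electronic reaction energy in the gas phase.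

The 1,3-dioxolan-2-yl member has a reaction energy of -23.1 kcal/mol at B3LYP-D3(BJ)/def2-SVP, the ethoxy member one of -21.8 kcal/mol; the 1,3-dioxolan-2-yl member's reaction energy is the lower of the two, by 1.3 kcal/mol.

At B3LYP-D3(BJ)/def2-TZVP the reaction energy of the 1,3-dioxolan-2-yl member is -28.8 kcal/mol and that of the ethoxy member -28.1 kcal/mol, 0.7 kcal/mol from each other: no lower member is named.

The difference, the ethoxy member's reaction energy less the 1,3-dioxolan-2-yl member's, is what a formal exchange would cost or give: the ethoxy member's reaction forwards together with the 1,3-dioxolan-2-yl member's backwards.

As the level changes, the 1,3-dioxolan-2-yl member's reaction energy shifts by -5.7 kcal/mol, the ethoxy member's by -6.3 kcal/mol; the difference between the two changes by 0.6 kcal/mol, from +1.3 kcal/mol to +0.7 kcal/mol.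

For 135 counted pairs from 108 reactions of the class, this change of level shifts a reaction energy by 5.7 kcal/mol and the difference within a pair by 0.4 kcal/mol, median sizes; in eight pairs out of ten the difference changes by at most 0.8 kcal/mol; 63 pairs can be ranked at B3LYP-D3(BJ)/def2-SVP, and at B3LYP-D3(BJ)/def2-TZVP the ranking is unchanged in 53, reversed in none and lost, as too close, in 10; this pair was itself counted for the class.

In the case of one more pair from this class, the difference at B3LYP-D3(BJ)/def2-TZVP can be put equal to the one at B3LYP-D3(BJ)/def2-SVP, a rule that is off by 0.8 kcal/mol or less eight times out of ten; of the 63 ranked pairs the ranking survives in 53; one reaction energy alone shifts by 5.7 kcal/mol in the median, at least double the 0.4 kcal/mol of a difference; the accuracy of either level is not what these counts test.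

This pair's own difference changes by 0.6 kcal/mol between the two settings, within the rule's 0.8 kcal/mol; and a ranking is possible at B3LYP-D3(BJ)/def2-SVP (the 1,3-dioxolan-2-yl member lower) but not at B3LYP-D3(BJ)/def2-TZVP.

How often such an estimate holds was counted on some computed cases of the class; for further cases it may hold less often.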